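Start with the groups at the reacting atoms in `Cc1oc[n:6][cH:2]1>>Cc1[o+]c[nH:6][c-:2]1`: H2 sits on C2, a methyl group sits on the ring carbon next to C2, and N6 is the ring atom on the other side of C2. A hydrogen-nitrogen bond forms and a carbon-hydrogen bond breaks: this pattern the step shares with the other members of its class, steps that start from one molecule, all from two public data sets, all recomputed alike. In the steps of one class the same bonds change and the same ones share an atom; the members have at most 9 non-hydrogen atoms. What is the reactant, then? You have an oxazole carrying a methyl group: a five-membered ring of three carbons, one nitrogen and one oxygen, with no formal charge anywhere. Where does C2 stand in that ring? It is bonded to N6 and to the methyl-bearing carbon, and H2 is the one hydrogen it carries. And N6? It carries no hydrogen in the reactant, and its other ring neighbour is the carbon between nitrogen and oxygen. Now find the ring oxygen: you reach it two bonds from C2 through the methyl-bearing carbon, and two bonds from N6 through the carbon between nitrogen and oxygen. Which bonds change? N6-H2 forms and C2-H2 breaks, and you can see that H2 passes between two atoms that are bonded directly to each other. What is new in the product? N6 now bears the former H2, C2 bears no hydrogen and a formal negative charge, and the ring oxygen bears a formal positive charge. Gas phase, electronic energies, barriers from the minimum at the reactant end of the path; the geometries come from B3LYP-D3(BJ)/def2-SVP. 91.1 kcal/mol at M06-2X/def2-TZVP, 91.0 kcal/mol at ωB97M-V/def2-TZVP: this step's barrier moves by -0.1 kcal/mol between the two. Eight of ten of the 223 steps of its class computed alike show a move between -2.5 kcal/mol and 0.0 kcal/mol, with a median of -1.2 kcal/mol: this step lies inside that span. The class moves by -1.2 kcal/mol in the median, by less than its allowance; on a single step the median may help or not; what carries over to a next step computed alike is the barrier at M06-2X/def2-TZVP plus the class's median, with an allowance of 1.3 kcal/mol, as an estimate of the barrier at ωB97M-V/def2-TZVP: in the class itself that held for eight of ten or more of the steps. This step itself: 91.1 kcal/mol at M06-2X/def2-TZVP against 91.0 kcal/mol at ωB97M-V/def2-TZVP, 0.1 kcal/mol apart; with the median added 89.9 kcal/mol, 1.1 kcal/mol apart: within the allowance; here the barrier at M06-2X/def2-TZVP taken as it is lies nearer than the sum. This step is one of the 223 steps counted.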